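The forecaster saw the structures, the bonds that change, the level and the medium. It saw no number of the calculation. I begin from the same drawing: `C[C:9]#[N+:5][CH2-:3].FC(F)[C:8]1=[CH:7]CCC1>>C[C:9]1=[N:5][CH2:3][C@:8]2(C(F)F)CCC[C@H:7]12`. As drawn, from left to right, this step is a 1,3-dipolar cycloaddition of a nitrile ylide to an alkene. Partner A is `[CH2-:3][N+:5]#[C:9]C`, which bears C3, N5 and C9, and partner B is `FC(F)[C:8]1=[CH:7]CCC1`, which bears C7 and C8.

I read the atoms one at a time. Partner A is an open chain, with C3, N5 and C9 in a row. C3 is a methylene end with a formal negative charge. N5 carries the formal positive charge. C9 carries a methyl group. Partner B is a five-membered ring. C7 and C8 are the two ends of its double bond, and three methylene groups complete the ring. C7 carries one hydrogen. C8 carries the difluoromethyl group, which stays outside the ring.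

Now the changes. Two bonds form: C9-C7 and C3-C8. C7-C8 drops to a single bond, and C9-N5 drops from a triple to a double bond. The drawing breaks no bond. The drawn product has a new five-membered ring that holds the nitrogen, fused to the old ring.

That is all the forecaster could read, so I follow its reasoning next. The forecaster reasoned that C8 would become quaternary, so C3-C8 should stay long at the transition state. The forecaster expected C9-C7 at the methine carbon C7 to be the shorter of the two bonds. The forecaster concluded that the transition state would be central, because the alkene was unactivated and the dipole would have to bend. The forecaster judged the alkene unactivated and trisubstituted. It thought the difluoromethyl group on C8 would deactivate that alkene mildly, which is probably mistaken, as an electron-withdrawing group usually activates an alkene towards a nitrile ylide. The forecaster argued that these features of the alkene would decide the barrier.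

I fix my order of questions now: lengths, then bond orders, then energies. One item at a time, and each one closed before I move on.

Start with C9-C7. The optimised structure has C9-C7 at 2.42 Å at the transition state. The forecast of 2.15 Å for C9-C7 is 0.27 Å shorter than the calculated value.

Now C3-C8. The computed saddle point has C3-C8 at 2.58 Å. The forecast of 2.45 Å for C3-C8 is 0.13 Å shorter than the calculated value and counts as a hit.

Where do these two bonds end up? The product carries C9-C7 at 1.52 Å at the product end of the path and C3-C8 at 1.56 Å.

Lengths are settled, so I turn to how far the bonding has come. Bond orders are Wiberg bond orders in the IAO basis and charges are IAO charges, at B3LYP-D3(BJ)/def2-SVP. The calculation has a C9-C7 bond order of 0.23 at the transition state and a C3-C8 bond order of 0.19. I look at the two bonds already in place as well. Here I find a C7-C8 bond order of 1.61 and a C3-N5 bond order of 1.47.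

How does that convert into progress along the way? C9-C7 has covered 23% of the way to its product bond order, and C3-C8 has covered 20% of the way to its product bond order. The two forming bonds have made 21% of their change in bond order on average. The blind forecast that the transition state would be central does not hold: the saddle point is early. C9-C7 and C3-C8 are about equally far along at the transition state. The path has a single stage, and along the path C9-C7 and C3-C8 change together.

I leave the bonds there and turn to the energies. What follows is electronic energy at ωB97X-D/def2-TZVP on geometries from B3LYP-D3(BJ)/def2-SVP in the gas phase, with each barrier counted from the complex of the two partners, wherever nothing else is named.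

Which orbital pair faces which? Partner A has the HOMO of partner A at -5.3 eV at B3LYP-D3(BJ)/def2-SVP and the LUMO of partner A at -0.1 eV at B3LYP-D3(BJ)/def2-SVP. Partner B has the HOMO of partner B at -7.1 eV at B3LYP-D3(BJ)/def2-SVP and the LUMO of partner B at -0.2 eV at B3LYP-D3(BJ)/def2-SVP. The gap from the HOMO of partner B to the LUMO of partner A at B3LYP-D3(BJ)/def2-SVP, 6.9 eV, is larger than the gap from the HOMO of partner A to the LUMO of partner B at B3LYP-D3(BJ)/def2-SVP, 5.1 eV.

Then the charge between the partners. Partner A has given up 0.13 e of charge at the transition state, and partner B has taken up 0.13 e of charge at the transition state.

What does it cost to reshape each partner? The electronic distortion energy of partner A at B3LYP-D3(BJ)/def2-SVP in the gas phase, 9.1 kcal/mol, is larger than that of partner B, 5.3 kcal/mol. Against that distortion stands an electronic interaction energy of -13.5 kcal/mol between the two distorted partners at the transition state at B3LYP-D3(BJ)/def2-SVP in the gas phase.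

Where does the path end? The step closes with a -73.6 kcal/mol reaction energy in electronic energy between the minima at the two ends of the path at ωB97X-D/def2-TZVP//B3LYP-D3(BJ)/def2-SVP in the gas phase.

One item remains, the height of the climb. The calculation gives a barrier of 10.8 kcal/mol in electronic energy above the complex of the two partners at ωB97X-D/def2-TZVP//B3LYP-D3(BJ)/def2-SVP in the gas phase. The blind forecast of 16.0 kcal/mol for the barrier in electronic energy above the complex of the two partners at ωB97X-D/def2-TZVP//B3LYP-D3(BJ)/def2-SVP in the gas phase lies 5.2 kcal/mol over the calculated value.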